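`NC(N)(C[CH2:9][CH2:1][OH:3])[C:7](O)=[O:4]`

A carboxylic acid group, with C7 as its carbon and O4 as its carbonyl oxygen, and a primary alcohol, with O3 on the methylene carbon C1, hold the reacting atoms in `NC(N)(C[CH2:9][CH2:1][OH:3])[C:7](O)=[O:4]>>NC1(N)C[CH2:9][C:7]1(O)[OH:4].[O:3]=[CH2:1]`. What changes in this step is this: a carbon-carbon bond forms, a hydrogen-oxygen bond forms, a carbon-carbon bond breaks, a hydrogen-oxygen bond breaks, a carbon-oxygen single bond becomes a double bond and a carbon-oxygen double bond becomes a single bond; the class of this step holds steps that start from one molecule, taken from two public data sets and computed anew, that share one pattern of such changes with it. In the steps of one class the same bonds change and the same ones share an atom; the members have at most 10 non-hydrogen atoms. The reactant `NC(N)(C[CH2:9][CH2:1][OH:3])[C:7](=[O:4])O` is a single open-chain molecule of five carbons. Its C7 is bonded to a hydroxyl group besides O4 and to a quaternary carbon that bears two amino groups. That quaternary carbon also starts the chain to the alcohol: an unlabelled methylene, then the methylene C9, then the methylene C1, which carries O3 and its hydrogen H3. C9 and C1 each bear two hydrogens and are direct neighbours, whereas C7 and C9 stand apart, with the quaternary carbon and the unlabelled methylene between them. Two bonds form and two break. H3 passes from the alcohol oxygen to the carbonyl oxygen: O3-H3 breaks and O4-H3 forms. C1-C9 breaks and C9-C7 forms, which gives C9 a new carbon partner. C1-O3 rises to a double bond, and C7-O4 drops to a single bond. At the saddle point the reacting atoms form a ring of six atoms: C9, C1, O3, H3, O4 and C7. The product `NC1(N)C[CH2:9][C:7]1(O)[OH:4]` holds a new four-membered carbon ring made of the quaternary carbon, the unlabelled methylene, C9 and C7, and C7 now bears two hydroxyl groups. The other product, `[CH2:1]=[O:3]`, is formaldehyde, made of C1 and O3. On geometries from B3LYP-D3(BJ)/def2-SVP throughout: electronic energies in the gas phase, with barriers from the minimum at the reactant end of the path. The barrier of this step: 80.7 kcal/mol at B3LYP-D3(BJ)/def2-SVP; 83.2 kcal/mol at ωB97M-V/def2-TZVP; the move, +2.5 kcal/mol. Of its class 178 steps are computed alike: for them that move has a median of +4.3 kcal/mol, and eight of ten lie between +1.9 kcal/mol and +7.0 kcal/mol: this step lies inside that span. In eight of ten or more of these steps the class's median, added to the barrier at B3LYP-D3(BJ)/def2-SVP, gave the barrier at ωB97M-V/def2-TZVP to within 2.7 kcal/mol: on a next step of the class computed alike allow for that much. With nothing added this step's barriers at B3LYP-D3(BJ)/def2-SVP and at ωB97M-V/def2-TZVP lie 2.5 kcal/mol apart; the sum with the median, 85.0 kcal/mol, is 1.8 kcal/mol off, within the allowance. This step is one of the 178 steps counted.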